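Bonds to make and break, by atom label, in `C[N+:4](=[CH2:5])[C-:2](C(F)(F)F)[C:3](CC#N)=[O:6]>>C[N:4]1[CH2:5][O:6][C:3](CC#N)=[C:2]1C(F)(F)F`: C5-O6 is the one bond to make. As drawn, from left to right, this step is a ring closure of an acyl azomethine ylide to a 4-oxazoline. The left side is an open chain with two formal charges, plus on N4 and minus on C2. N4 carries a methyl group, a double bond to the methylene carbon C5 and a single bond to C2. C2 carries the trifluoromethyl group and is bonded to the carbonyl carbon C3. C3 bears the carbonyl oxygen O6 and a cyanomethyl group. The right side is a five-membered ring with one nitrogen and one oxygen in it. C5 and O6 are the two ends that meet, and C5-O6 closes the ring. Nothing is broken outright. N4-C5 drops to a single bond, C3-O6 drops to a single bond, and C2-C3 rises to a double bond. O6 starts as a terminal carbonyl oxygen and ends as a ring oxygen bonded to C3 and C5. C5 ends as a methylene carbon between N4 and O6. The plus on N4 and the minus on C2 are gone on the right, where no atom carries a formal charge. The two levels differ in how the energy is computed, not in the structures: the geometries are those of B3LYP-D3(BJ)/def2-SVP; the comparison is of electronic energies in the gas phase; each reaction energy is taken between the reactant and the product, each at its lowest located minimum. For this step the calculation gives a reaction energy of -9.2 kcal/mol at B3LYP/def2-SVP and of -7.8 kcal/mol at B3LYP-D3(BJ)/def2-SVP; the shift is +1.4 kcal/mol. Over 55 counted steps of this class, the same change of level shifts the reaction energy by +1.0 kcal/mol in the median, by +0.4 kcal/mol to +1.7 kcal/mol in eight of ten; this step is among those counted and lies inside that span. As to a further step of the class, its reaction energy at B3LYP/def2-SVP plus 1.0 kcal/mol stands for the one at B3LYP-D3(BJ)/def2-SVP; 0.7 kcal/mol is the margin (how far that span reaches from its median); that margin is on the change of level alone; the margin, 0.7 kcal/mol, is more than half of the median's 1.0 kcal/mol: the rule tells which way the reaction energy shifts rather than by how much. Worked on this step, -9.2 kcal/mol plus 1.0 kcal/mol makes -8.2 kcal/mol; the calculation at B3LYP-D3(BJ)/def2-SVP has -7.8 kcal/mol, a gap of 0.4 kcal/mol, inside the margin; the rule aside, 1.4 kcal/mol separates the value at B3LYP/def2-SVP from the value at B3LYP-D3(BJ)/def2-SVP.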